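Reading `C[N+:4](=[CH2:5])[N-:8]C(=O)C(F)(F)F.FC(F)(F)OC[C:3]#[CH:7]>>C[N:4]1[CH2:5][C:3](COC(F)(F)F)=[CH:7][N:8]1C(=O)C(F)(F)F` from left to right, the bonds to be made are C5-C3 and N8-C7, and the bonds that lose order are C5-N4 and C3-C7. The step drawn here, read from left to right, is a 1,3-dipolar cycloaddition of an azomethine imine to an alkyne. The azomethine imine `[CH2:5]=[N+:4](C)[N-:8]C(=O)C(F)(F)F` is an open chain of three reacting atoms: C5, N4 and N8. C5 is a methylene carbon, doubly bonded to N4. N4 carries the formal positive charge and a methyl group. N8 is singly bonded to N4, carries the formal negative charge and bears a trifluoroacetyl group through its carbonyl carbon. The alkyne `[CH:7]#[C:3]COC(F)(F)F` is terminal: C7 bears one hydrogen, and C3 bears a methylene group linked through oxygen to a trifluoromethyl group. The new C5-C3 bond joins the methylene end of the azomethine imine to the substituted alkyne carbon. The new N8-C7 bond joins the acylated nitrogen to the terminal alkyne carbon. C5-N4 drops to a single bond, and the triple bond C3-C7 becomes a double bond. What is new in the product `C[N:4]1[CH2:5][C:3](COC(F)(F)F)=[CH:7][N:8]1C(=O)C(F)(F)F` is a five-membered ring of N4, C5, C3, C7 and N8, in which both nitrogens are neutral. Both barriers are electronic energies in the gas phase, counted from the separated molecules, on geometries from B3LYP-D3(BJ)/def2-SVP. 10.6 kcal/mol at M06-2X/def2-TZVP, 9.6 kcal/mol at ωB97M-V/def2-TZVP: this step's barrier moves by -1.0 kcal/mol between the two. The median move among 392 steps of its class computed alike is -1.1 kcal/mol; between -1.6 kcal/mol and -0.5 kcal/mol fall eight of ten moves: this step lies inside that span. Take what M06-2X/def2-TZVP gives for the barrier of a next step computed alike, add the class's median, and the result estimates the ωB97M-V/def2-TZVP barrier within an allowance of 0.6 kcal/mol: in eight of ten cases or more a counted step stayed within the allowance. For this step the sum of 10.6 kcal/mol and the median is 9.5 kcal/mol; the barrier at ωB97M-V/def2-TZVP is 9.6 kcal/mol, 0.1 kcal/mol away, within the allowance; without the median the distance is 1.0 kcal/mol. This step belongs to the 392 steps counted.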